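Take the reaction as drawn, `CO[c:4]1[cH:8][cH:2]oc(=O)[cH:6]1.CS[C:7]#[C:9]C>>CO[C:4]1=[CH:8][C@@H:2]2OC(=O)[C@H:6]1[C:9](C)=[C:7]2SC`: you have to make two bonds, C6-C9 and C2-C7. What has to break? Nothing is cut outright, and every atom of both reactants ends up in the product. The changes elsewhere are changes of bond type. Walk around the old ring and you see it: C4-C8 rises to a double bond, C6-C4 drops to a single bond, and C8-C2 drops to a single bond as well. The triple bond C9-C7 of the alkyne ends as a double bond.

Where do the new bonds land? Look at the ring molecule, `CO[c:4]1[cH:8][cH:2]oc(=O)[cH:6]1`, which is the same in all four members. C2 carries the ring oxygen, C6 stands next to the carbonyl carbon, and C4 between them carries a methoxy group of its own. In the product, `CO[C:4]1=[CH:8][C@@H:2]2OC(=O)[C@H:6]1[C:9](C)=[C:7]2SC`, C2 and C6 have become bridgehead carbons, linked through C8 and C4, through the ring oxygen and the carbonyl carbon, and through C7 and C9.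

What differs from member to member? One group, the one on C7 of the alkyne. C9 carries a methyl group throughout, and C7 is the atom that bonds to C2, so the varied group sits directly on a reacting atom. The methylthio member starts from `C[C:9]#[C:7]SC`, the bromo member from `C[C:9]#[C:7]Br`, the trifluoromethyl member from `C[C:9]#[C:7]C(F)(F)F` and the methoxy member from `C[C:9]#[C:7]OC`. Sort them by the atom attached to C7. You get sulphur in one and oxygen in another, each with a methyl group beyond it, then a lone bromine, and then a carbon bearing three fluorines.

What is open, then? How high is the barrier for each member, and which other quantity changes along with it?

Begin with the climb. Throughout, energies are given in electronic energy at ωB97M-V/def2-TZVP//B3LYP-D3(BJ)/def2-SVP in the gas phase, unless something else is named, and a barrier is counted from the separated molecules. Set the sulphur-linked group beside the bromine first: the barrier in electronic energy above the separated molecules at ωB97M-V/def2-TZVP//B3LYP-D3(BJ)/def2-SVP in the gas phase for the methylthio member, 25.4 kcal/mol, is lower than that for the bromo member, 26.9 kcal/mol. Now bring in the group with three fluorines: the lowest barrier in electronic energy above the separated molecules at ωB97M-V/def2-TZVP//B3LYP-D3(BJ)/def2-SVP in the gas phase in the series is 23.4 kcal/mol, for the trifluoromethyl member. With oxygen attached to C7 you find a barrier of 26.4 kcal/mol in electronic energy above the separated molecules at ωB97M-V/def2-TZVP//B3LYP-D3(BJ)/def2-SVP in the gas phase for the methoxy member. Across the series you are looking at a range of 3.5 kcal/mol between the lowest and the highest value of the barrier in electronic energy above the separated molecules at ωB97M-V/def2-TZVP//B3LYP-D3(BJ)/def2-SVP in the gas phase in the series.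

Now the two sides of the reaction, reactants and product. In rising order of the reaction energy in electronic energy between the separate, relaxed molecules of the two sides at ωB97M-V/def2-TZVP//B3LYP-D3(BJ)/def2-SVP in the gas phase: the methoxy member, -42.6 kcal/mol, and the bromo member, -41.8 kcal/mol, about the same; the trifluoromethyl member, -39.7 kcal/mol; the methylthio member, -36.8 kcal/mol. Does the reaction energy go along with the barrier here? Among the four members, in three of the four pairs that differ in both, the lower barrier in electronic energy above the separated molecules at ωB97M-V/def2-TZVP//B3LYP-D3(BJ)/def2-SVP in the gas phase goes with the higher reaction energy between the separate, relaxed molecules of the two sides, in the other one with the lower.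

Next come the transition states themselves. Charges are IAO charges and bond orders are Wiberg bond orders in the IAO basis, at B3LYP-D3(BJ)/def2-SVP. Where on the path do they stand? The transition state is early in all four members.

Start at C7, the atom that carries the varied group, and compare the members. In rising order of the charge on C7 at the transition state: the methylthio member, -0.25 e; the bromo member, -0.22 e; the trifluoromethyl member, -0.16 e; the methoxy member, 0.11 e. Does the charge on C7 go along with the barrier? Among the four members, in two of the four pairs that differ in both, the lower barrier in electronic energy above the separated molecules at ωB97M-V/def2-TZVP//B3LYP-D3(BJ)/def2-SVP in the gas phase goes with the more negative charge on C7 at the transition state, in the other two with the more positive: the two do not go one way together.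

Now the distances. Take C6-C9, at the carbon with the methyl group. In rising order of the length of C6-C9 at the transition state: the methylthio member, 2.28 Å; the trifluoromethyl member, 2.32 Å; the bromo member, 2.38 Å; the methoxy member, 2.56 Å. Does the C6-C9 distance at the transition state go along with the barrier? Among the four members, in three of the four pairs that differ in both, the lower barrier in electronic energy above the separated molecules at ωB97M-V/def2-TZVP//B3LYP-D3(BJ)/def2-SVP in the gas phase goes with the shorter C6-C9 distance at the transition state, in the other one with the longer.

The other new bond is C2-C7, at the carbon with the varied group. Here the optimised structures have C2-C7 measuring 2.20 Å at the transition state of the methylthio member and C2-C7 measuring 2.17 Å at the transition state of the bromo member. Beside them stand C2-C7 measuring 2.16 Å at the transition state of the trifluoromethyl member and C2-C7 measuring 1.97 Å at the transition state of the methoxy member.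

How do the two new bonds stand within one member? Look at the oxygen-linked group. At the transition state of the methoxy member, C6-C9 is less advanced than C2-C7. And what about the sulphur-linked group? C2-C7 and C6-C9 are about equally far along at the transition state of the methylthio member.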